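The dipole `C=C/[CH:6]=[N+:7](\C)[CH2-:2]` carries a vinyl group on C6, a methyl group on N7 and only hydrogens on C2, a methylene end with the formal negative charge; N7 holds the formal positive charge and is doubly bonded to C6. The alkene `C/[CH:3]=[CH:8]\CC#N` has a methyl group on C3 and a cyanomethyl group on C8, cis to each other across the double bond. Two bonds form on every path, and the ends of the dipole can meet the alkene carbons in two ways. Paths 3 and 4 join C6 to C8 and C2 to C3, as drawn for path 4: `C=C/[CH:6]=[N+:7](\C)[CH2-:2].C/[CH:3]=[CH:8]\CC#N>>C=C[C@H:6]1[N:7](C)[CH2:2][C@H:3](C)[C@@H:8]1CC#N`. Paths 1 and 2 join C6 to C3 and C2 to C8, as drawn for path 1: `C=C/[CH:6]=[N+:7](\C)[CH2-:2].C/[CH:3]=[CH:8]\CC#N>>C=C[C@H:6]1[N:7](C)[CH2:2][C@@H:8](CC#N)[C@H:3]1C`. In every path C6-N7 drops to a single bond, and C3-C8 drops to a single bond. Each product holds a five-membered ring of C6, N7, C2, C3 and C8. The two paths of a pairing go by different names. With the methyl group as the reference group, path 4 and path 2 are exo, and path 3 and path 1 are endo. The labelled products of each pairing differ in the configuration at C6.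

The forecaster judged that the electronic bias of the alkene would be weak. The forecaster reasoned that C6 should bond to the alkene carbon with the smaller substituent because the vinyl group already branched it. The forecaster thought that the methyl group on C3 was smaller than the cyanomethyl group on C8. Paths 1 and 2 should then have barriers below those of paths 3 and 4. The forecaster reasoned that the cyanomethyl group had no stabilising overlap to offer the dipole. It expected that the exo path would lie below the endo path in both pairings. The forecaster expected that the barriers would rise in the order path 2, path 1, path 4, path 3.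

Unless something else is named, barriers are counted from the separated molecules and given in electronic energy, in the gas phase, at ωB97M-V/def2-TZVP//B3LYP-D3(BJ)/def2-SVP. On the sequence of the four barriers, the blind forecast that the barriers would rise in the order path 2, path 1, path 4 and path 3 stays open: the calculation does not settle it: in rising order of the barrier in electronic energy above the separated molecules at ωB97M-V/def2-TZVP//B3LYP-D3(BJ)/def2-SVP in the gas phase: path 2, -1.8 kcal/mol, and path 4, -1.7 kcal/mol, and path 3, -1.5 kcal/mol, and path 1, -1.1 kcal/mol, about the same.

Path 2 and path 4 lie too close to name a winner: the barrier in electronic energy above the separated molecules at ωB97M-V/def2-TZVP//B3LYP-D3(BJ)/def2-SVP in the gas phase of path 4 and that of path 2 lie 0.1 kcal/mol apart, which counts as about the same. The four paths show a range of 0.7 kcal/mol between the lowest and the highest value of the barrier in electronic energy above the separated molecules at ωB97M-V/def2-TZVP//B3LYP-D3(BJ)/def2-SVP in the gas phase in the series. Two further gaps belong beside it. The barrier in electronic energy above the separated molecules at ωB97M-V/def2-TZVP//B3LYP-D3(BJ)/def2-SVP in the gas phase of path 2 and that of path 1 lie 0.7 kcal/mol apart, which counts as about the same. The barrier in electronic energy above the separated molecules at ωB97M-V/def2-TZVP//B3LYP-D3(BJ)/def2-SVP in the gas phase of path 2 and that of path 3 lie 0.3 kcal/mol apart, which counts as about the same.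

What of the transition states themselves? The bond orders are of Wiberg's kind, in the IAO basis and the charges are IAO charges, at B3LYP-D3(BJ)/def2-SVP. The transition state is early in all four paths. In the endo member of the pairing of C6 with C3, C2-C8 at the transition state of path 1, 2.34 Å, is shorter than C6-C3, 2.43 Å. At the transition state of path 1, C2-C8 and C6-C3 are about equally far along. In the exo member of that pairing, C6-C3 at the transition state of path 2, 2.45 Å, is longer than C2-C8, 2.39 Å. At the transition state of path 2, C2-C8 and C6-C3 are about equally far along. The pairing of C6 with C8 has its own pair of lengths. In its exo member, C2-C3 at the transition state of path 4, 2.37 Å, is shorter than C6-C8, 2.52 Å. In its endo member, C6-C8 at the transition state of path 3, 2.54 Å, is longer than C2-C3, 2.28 Å.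

Each path ends in its own product. The product `C=C[C@@H]1[C@@H](CC#N)[C@@H](C)CN1C` comes with a reaction energy on path 4 of -71.3 kcal/mol in electronic energy between the separate, relaxed molecules of the two sides at ωB97M-V/def2-TZVP//B3LYP-D3(BJ)/def2-SVP in the gas phase. The product `C=C[C@H]1[C@H](C)[C@H](CC#N)CN1C` comes with a reaction energy on path 2 of -70.8 kcal/mol in electronic energy between the separate, relaxed molecules of the two sides at ωB97M-V/def2-TZVP//B3LYP-D3(BJ)/def2-SVP in the gas phase. The product `C=C[C@@H]1[C@H](C)[C@H](CC#N)CN1C` comes with a reaction energy on path 1 of -70.0 kcal/mol in electronic energy between the separate, relaxed molecules of the two sides at ωB97M-V/def2-TZVP//B3LYP-D3(BJ)/def2-SVP in the gas phase. The product `C=C[C@H]1[C@@H](CC#N)[C@@H](C)CN1C` comes with a reaction energy on path 3 of -69.9 kcal/mol in electronic energy between the separate, relaxed molecules of the two sides at ωB97M-V/def2-TZVP//B3LYP-D3(BJ)/def2-SVP in the gas phase.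

The same four transition states also carry a second set of barriers. Path 2 has a barrier on path 2 of -4.6 kcal/mol in electronic energy above the separated molecules at B3LYP-D3(BJ)/def2-SVP in the gas phase. Path 4 has a barrier on path 4 of -4.4 kcal/mol in electronic energy above the separated molecules at B3LYP-D3(BJ)/def2-SVP in the gas phase. Path 3 has a barrier on path 3 of -5.3 kcal/mol in electronic energy above the separated molecules at B3LYP-D3(BJ)/def2-SVP in the gas phase. Path 1 has a barrier on path 1 of -4.1 kcal/mol in electronic energy above the separated molecules at B3LYP-D3(BJ)/def2-SVP in the gas phase.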